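Which bonds have to be made and broken in `C[C:7]1(C)[O:3][CH:9]=[C:6]1c1ccccc1>>C[C:7](C)=[C:6](c1ccccc1)[CH:9]=[O:3]`? O3-C7 has to break, and it is the one bond of the drawing that goes. No bond forms between atoms that stand apart in the reactant.

The step drawn here, read from left to right, is a four-electron ring opening of a 2H-oxete.

What is the reactant? It is a four-membered ring of one oxygen atom and three carbon atoms, with one carbon-carbon double bond inside the ring. Going round from the oxygen, O3 is joined to C9, C9 is joined by the double bond to C6, C6 is joined to C7, and C7 closes the ring at O3. The ring oxygen and the double bond are therefore neighbours through C9.

What does each reacting atom carry? C7 bears two methyl groups, and these stay on it from one side of the arrow to the other. With O3 and C6 as its other two neighbours, C7 has no hydrogen. C6 bears the phenyl group, which also stays in place, so the aromatic ring stands directly on the ring carbon between C7 and C9. C9 bears one hydrogen. O3 bears no group at all: its two neighbours in the reactant are C7 and C9.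

What becomes of the remaining ring bonds on the drawing? O3-C9 rises to a double bond, and C9 with its hydrogen becomes the carbon of an aldehyde group. C6-C7 rises to a double bond. C9-C6 drops to a single bond. The ring is gone, and O3 ends as a terminal oxygen with C9 as its one neighbour.

What does the product look like? It is an open-chain aldehyde and an isomer of the reactant, since no atom enters or leaves. Its carbon-carbon double bond joins C6 to C7. One end of that double bond, C7, holds the two methyl groups. The other end, C6, holds the phenyl group and the aldehyde group. The carbon-carbon double bond and the carbon-oxygen double bond therefore stand on neighbouring atoms, C6 and C9.

Energies are electronic, at B3LYP-D3(BJ)/def2-SVP in the gas phase, counted from the minimum at the reactant end of the path; how far a bond has come means the share made of its change in Wiberg bond order between the path's two ends. The barrier comes to 24.5 kcal/mol, the reaction energy to -19.2 kcal/mol. The saddle point has O3-C7 at 2.08 Å (bond order 0.41). 58%: so far the breaking bond has come at the saddle point; over 237 steps of the class, computed alike, the median is 49%, and the middle eight tenths run from 45% to 58%: this step lies at the upper edge of that span, within a point of its end. Of these steps the half with a reaction energy of -27.4 kcal/mol or under has its saddle points at a median of 48%, the other half at 51%: 3 points apart, the more downhill half the less far along, but step by step the tie is weak (a correlation of +0.34 between reaction energy and progress; under +0.50): in this class the two halves do not part clearly; this step is of the less downhill half. From class to class: of the 167 classes computed alike, the third whose median reaction energies are the most downhill (-107.9 kcal/mol to -35.0 kcal/mol) has its classes' saddle points at a median of 26%, the middle third 39%, the third at the uphill end (-7.8 kcal/mol to +38.4 kcal/mol) 51%; this step's class, at -27.4 kcal/mol, is of the middle third; for related steps textbooks know this direction, the more downhill the earlier the saddle point, as the Hammond postulate. In this step's class the bonds have come within 9 points of the class's median in eight of ten or more of the steps: so much to allow for on a next step of the class.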